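Two alkenes meet the same molecule, `[CH:8]#[N+:2][NH-:7]`, whose two ends are C8 and N7. In `[CH2:6]=[C:1](C)C` the carbon C1 bears two methyl groups. In `[CH2:6]=[C:1](C)C=O` it bears one methyl group and one formyl group. C6 is a plain methylene end in both alkenes. The varied group sits directly on C1, an atom that gains a bond: C8-C1 forms there, and N7-C6 forms at the methylene end. The ring of each product has five atoms.

What should the exchange of a methyl group for a formyl group do? The forecaster reasoned that the molecule with C8 and N7 would act as a nucleophile and would seek an alkene short of electrons. It expected the formyl group to pull electron density out of the double bond and to lower its acceptor orbital. The methyl group should offer nothing of the kind, and the forecaster judged that the two groups would be close in size. The forecaster concluded that the formyl member would have the lower barrier, and it guessed a size for the gap.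

What follows is electronic energy at ωB97M-V/def2-TZVP on geometries from B3LYP-D3(BJ)/def2-SVP in the gas phase wherever nothing else is named, with each barrier counted from the separated molecules. On the order of the two members, the blind forecast that the formyl member would have the lower barrier holds: the barrier in electronic energy above the separated molecules at ωB97M-V/def2-TZVP//B3LYP-D3(BJ)/def2-SVP in the gas phase for the methyl member, 11.8 kcal/mol, is higher than that for the formyl member, 5.9 kcal/mol. As for the size of the effect, the blind forecast of 5.0 kcal/mol for the gap by which the formyl member would lie below the other, both barriers taken in electronic energy above the separated molecules at ωB97M-V/def2-TZVP//B3LYP-D3(BJ)/def2-SVP in the gas phase, came out 0.9 kcal/mol too small, which counts as a hit. Put as one figure from the calculation, the barrier in electronic energy above the separated molecules at ωB97M-V/def2-TZVP//B3LYP-D3(BJ)/def2-SVP in the gas phase of the formyl member lies 5.9 kcal/mol below that of the methyl member.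

How far along is each transition state? The bond orders are of Wiberg's kind, in the IAO basis, at B3LYP-D3(BJ)/def2-SVP. The transition state is early in both members.

What happens at the atom that carries the change? The group was exchanged on C1. The next bond to ask about is C8-C1. C8-C1 at the transition state of the formyl member, 2.39 Å, is longer than that bond at the transition state of the methyl member, 2.29 Å. C8-C1 has covered 27% of the way to its product bond order at the transition state of the methyl member, and C8-C1 has covered 22% of the way to its product bond order at the transition state of the formyl member.

And at the methylene end? There the bond in question is N7-C6. N7-C6 at the transition state of the methyl member, 2.41 Å, is longer than that bond at the transition state of the formyl member, 2.26 Å, and the share of its change in bond order that N7-C6 has made at the transition state of the formyl member, 30%, is larger than that at the transition state of the methyl member, 24%.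

Where does each step end? The reaction energy in electronic energy between the separate, relaxed molecules of the two sides at ωB97M-V/def2-TZVP//B3LYP-D3(BJ)/def2-SVP in the gas phase for the methyl member, -65.6 kcal/mol, is lower than that for the formyl member, -62.3 kcal/mol.

Does the barrier go along with the C8-C1 distance at the transition state?

In this pair the lower barrier in electronic energy above the separated molecules at ωB97M-V/def2-TZVP//B3LYP-D3(BJ)/def2-SVP in the gas phase goes with the longer C8-C1 distance at the transition state.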